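The case under discussion is a single drawn step, `c1ccc(c2ccccc21)O[c:2]1[cH:9][c:3]2nc([nH]c2cc1Cl)SCC(=O)Nc1sc(cn1)[N+]([O-])=O.[CH3:8]>>N1[C:3]2C(NC=1SCC(Nc1ncc(s1)[N+](=O)[O-])=O)=CC(Cl)=[C:2]([C@@H:9]2[CH3:8])Oc1cccc2ccccc21`. The forecaster reasoned that C9 should turn from planar to tetrahedral and that the unpaired electron should pass into the ring. As drawn, the step is an attack of a small carbon radical at a carbon of a six-membered aromatic ring.

In the reactant C9 carries a hydrogen and sits between C2, which carries the naphthyloxy group, and C3, a ring-fusion carbon bonded to nitrogen. One bond forms, C9-C8, and none is drawn as breaking; C3-C9 and C9-C2 each drop to a single bond in the product.

The forecaster judged the loss of the ring's aromatic character to be the main cost of the step. Spin in the product should spread over the ring and on into the fused imidazole ring. That extended conjugation should stabilise the product somewhat better than simple benzene would, and it should ease the barrier slightly. The methyl group would approach roughly perpendicular to the ring plane, so it should largely avoid the neighbouring aryloxy group. The forecaster assumed a nearly neutral methyl radical, so the effects of chlorine and oxygen should be modest. Weak dispersion attraction to so large a molecule might also bring the energy down relative to the separated species. The step as a whole should be clearly exothermic, and the transition state should come early. The forming bond there should be much longer than a normal single bond. The forecaster concluded with one figure for the barrier and one for C9-C8 in the transition state.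

Numbers mean gas-phase electronic energy, measured from the isolated molecules. The energies and coordinates were taken from OrbMol v2, which is a neural network potential.

The balance of the step is a reaction energy that comes to -23.8 kcal/mol between the separate, relaxed molecules of both sides. For the climb the calculation shows a barrier that comes to 6.7 kcal/mol. The blind guess of 8.0 kcal/mol for the barrier proved 1.3 kcal/mol too high. A single initial conformer lies behind the barrier.

Within the ring, C9 is bound to its neighbours with C3-C9 at 1.39 Å at the reactant end of the path and a C9-C2 distance of 1.38 Å in the path's first minimum. Next to them stand a C3-C9 distance of 1.41 Å at the saddle and a C9-C2 distance of 1.40 Å at the saddle. Then come a C3-C9 distance of 1.49 Å at the product end of the path and a C9-C2 distance of 1.51 Å at the path's end.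

The new bond shows C9-C8 of length 1.54 Å at the product end of the path and a C9-C8 distance of 2.23 Å in the transition state. The forecast of 2.29 Å for C9-C8 was 0.06 Å too long. The potential mimics ωB97M-V with def2-TZVPD. The energy of the separated reactants was raised by four tenths of a kcal/mol, to match DFT on similar steps.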